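The groups on the reacting atoms can be read straight off the drawing: `C/[C:9]([C:3](=O)[N:4](C)C)=[CH:1]/O>>C[C:9](=[C:3]=O)[C@H:1](O)[N:4](C)C`. Its class: steps of two public data sets, computed anew, in which bonds between the same elements form, break and change their order in the same pattern.

The starting material is one molecule, an enol and an amide in the same chain. C1 carries one hydrogen and a hydroxyl group, and a double bond joins it to C9. C9 carries a methyl group, and a single bond joins it to C3. C3 is the amide carbonyl carbon: it holds its oxygen by a double bond and N4 by a single bond. N4 is the nitrogen of the dimethylamide group and carries two methyl groups. C3 and C9 stand between N4 and C1, and the hydroxyl group sits on C1, at the other end of the chain from the nitrogen.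

In this step the dimethylamino group passes from C3 to C1. N4-C3 breaks. N4-C1 forms. C9-C1 drops to a single bond. C3-C9 rises to a double bond. No hydrogen changes place, and each oxygen stays on the carbon that held it in the starting material. At the saddle point the reacting atoms N4, C3, C9 and C1 form a ring of four atoms.

The product is a ketene. C3 now bears two double bonds, one to C9 and one to its oxygen, and has lost its nitrogen. C1 now bears four single bonds, to hydrogen, the hydroxyl group, the dimethylamino group and C9, and it is drawn as a stereocentre of one defined configuration.

Geometries from B3LYP-D3(BJ)/def2-SVP; on them electronic energies in the gas phase, barriers from the minimum at the reactant end of the path. Between B3LYP/def2-SVP and B3LYP-D3(BJ)/def2-SVP this step's barrier moves by -0.2 kcal/mol: from 50.9 kcal/mol to 50.7 kcal/mol. For that change the class's median is -0.4 kcal/mol over 181 steps computed alike; eight of ten lie between -1.1 kcal/mol and +0.1 kcal/mol; this step lies inside that span. A small median move, -0.4 kcal/mol: what counts on a next step of this class computed alike is the allowance, 0.7 kcal/mol around the barrier at B3LYP/def2-SVP with the median added: it held in eight of ten or more of these steps. This step's own sum, 50.5 kcal/mol, misses its barrier at B3LYP-D3(BJ)/def2-SVP by 0.2 kcal/mol: within the allowance; with nothing added the two barriers lie 0.2 kcal/mol apart; this step is one of the 181 steps counted.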